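The forecaster could see the structures, the bonds that change, the level and the medium. It could see no number of the calculation. I begin from the same drawing: `[N:8]1(CCc2c(C1)cccc2)Cc1ccc[nH]1.Fc1ccc([CH2:5][Br:4])cc1>>Fc1ccc([CH2:5][N@@+:8]2(Cc3ccc[nH]3)CCc3ccccc3C2)cc1.[Br-:4]`.

The drawing shows a substitution of halide by a tertiary amine.

I read the left side first. The substrate holds a six-membered ring fused to an aromatic ring. A second ring, of five atoms, hangs on a methylene. N8 is the ring nitrogen, and it has three carbon neighbours. In the fluorobenzyl bromide, C5 carries Br4 and the fluorinated ring. N8-C5 forms. C5-Br4 breaks. On the right, N8 bears a formal positive charge and bromide stands alone. So two neutral molecules become two ions.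

Now the forecast. The forecaster reasoned that nothing would stabilise the charge separation, so the barrier should go up. The forecaster thought the ring on C5 would lower the barrier through conjugation. It reasoned that a good leaving group and a strong nucleophile would lower it as well. The forecaster guessed a single value from that balance.

Then it turned to the geometry. The forecaster expected a late transition state. It expected C5-Br4 to be strongly stretched there. It expected the substituents on N8 to keep N8-C5 somewhat long.

I leave the forecast here and turn to the numbers.

The origin of the energies and coordinates is a neural network potential, OrbMol v2. The measure is gas-phase free energy (1 atm, 298 K, low modes after Grimme), from the complex of both partners, unless noted.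

The height comes first, and I commit to it. For this step the computation gives a 28.8 kcal/mol barrier. The blind forecast of 18.0 kcal/mol for the barrier lay 10.8 kcal/mol too low. The barrier is that of a single initial conformer.

Next I look at the two changing bonds. The charges and the Wiberg bond orders were computed with GFN2-xTB. The optimised structure carries a bond order of 0.35 for N8-C5 at the transition state and a bond order of 0.45 for C5-Br4.

Lengths are next, one bond at a time. I take the forming bond now. The saddle point has an N8-C5 separation of 2.00 Å at the saddle. The forecast of 2.10 Å for N8-C5 ended up 0.10 Å too long. For comparison I set down N8-C5 at 1.52 Å at the product end.

One bond remains, the breaking one. I begin with a C5-Br4 length of 1.96 Å in the path's first minimum. Against that stands C5-Br4 at 2.58 Å at the saddle. The guess of 2.50 Å for C5-Br4 was 0.08 Å too short. The potential approximates ωB97M-V in def2-TZVPD.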